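`O=[C:9](O)[C:7](=O)[CH2:2][OH:6]`

Question: what does exchanging the hydroxy group on C9 for an amino group do to the barrier of this fragmentation, and what do the two transition states show?

The hydroxy member is `O=[C:9](O)[C:7](=O)[CH2:2][OH:6]`, the amino member `N[C:9](=O)[C:7](=O)[CH2:2][OH:6]`. In both, C9 is a carbonyl carbon bonded to the keto carbon C7, C7 is bonded to the methylene carbon C2, and C2 bears the hydroxyl oxygen O6. The products are `[CH2:2]=[C:7]=O` and, for the hydroxy member, `O=[C:9](O)[OH:6]`, for the amino member `N[C:9](=O)[OH:6]`. Between reactant and products C9-O6 forms, C9-C7 breaks and C2-O6 breaks, and the four atoms C9, C7, C2 and O6 make up the ring of the transition state. The varied group sits directly on C9, an atom that takes on one bond and gives up another. Everything else in the two drawings is identical.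

The forecaster reasoned that the decisive point would be the readiness of C9 to accept the incoming oxygen and to release C7. It reasoned that an amino group should donate its lone pair into the neighbouring carbonyl group more strongly than a hydroxy group would. The amide carbon was thus expected to be the poorer electrophile, and the forecaster thought that part of the nitrogen conjugation would have to be given up as the new bond to oxygen is built. It argued that the amino group might support positive character on C9, but it judged that this help should weigh less than the lost conjugation. The forecaster concluded that the hydroxy member should have the lower barrier, and it expected a clear but limited margin since both groups would be donors of the same kind.

On the convention for the energies: unless something else is named, an energy here is an electronic energy at B3LYP-D3/TZVP in the gas phase, and a barrier is counted from the reactant as the data set optimised it on its own. The energies are the RGD1 data set's own, at B3LYP-D3/TZVP; the set assigned each saddle point to its reaction with a trained classifier and reports no path followed from any of them at a DFT level; bond orders and charges are ours, at B3LYP-D3(BJ)/def2-SVP on the data set's geometries. For the two barriers the calculation gives that the barrier in electronic energy at B3LYP-D3/TZVP in the gas phase (above the reactant as the data set optimised it on its own) of the hydroxy member lies 5.7 kcal/mol below that of the amino member. On which member has which barrier: the blind forecast that the hydroxy member would have the lower barrier holds: the barrier in electronic energy at B3LYP-D3/TZVP in the gas phase (above the reactant as the data set optimised it on its own) for the amino member, 86.5 kcal/mol, is higher than that for the hydroxy member, 80.8 kcal/mol. On the size of the gap: the blind forecast of 3.0 kcal/mol for the gap by which the hydroxy member would lie below the other, both barriers taken in electronic energy at B3LYP-D3/TZVP in the gas phase (above the reactant as the data set optimised it on its own), came out 2.7 kcal/mol too small.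

Now the transition states, for which bond orders are Wiberg bond orders in the IAO basis, at B3LYP-D3(BJ)/def2-SVP on the data set's geometries. The group stands on C9. The bonds to ask about next are those of C9. In the hydroxy member, C9-O6 is further along than C9-C7 at the transition state of the hydroxy member, and C2-O6 and C9-O6 are about equally far along at the transition state of the hydroxy member. In the amino member, at the transition state of the amino member, C9-O6 is further along than C9-C7, and C2-O6 and C9-O6 are about equally far along at the transition state of the amino member. Set side by side, the two members are about the same in the mean share of their change in bond order that the three forming and breaking bonds have made, the share of its change in bond order that C9-O6 has made, the share of its change in bond order that C9-C7 has made, the share of its change in bond order that C2-O6 has made and the synchronicity, all at the transition state. As to position, the transition state is central in both members. For the two product sides the calculation gives that the reaction energy in electronic energy at B3LYP-D3/TZVP in the gas phase (between the molecules of the two sides, each as the data set optimised it on its own) for the amino member, 13.2 kcal/mol, is higher than that for the hydroxy member, 11.8 kcal/mol.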